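The bonds to make in `COC(=O)[c:4]1c(=O)o[cH:5][cH:6][cH:2]1.CS[C:3](C)=[CH2:7]>>COC(=O)[C@:4]12C(=O)O[C@H:5]([CH:6]=[CH:2]1)[C@@:3](C)(SC)[CH2:7]2` are C4-C7 and C5-C3, and the bonds to take from double to single are C4-C2, C6-C5 and C7-C3.

As drawn, from left to right, this step is a Diels-Alder reaction of a 2-pyrone with an alkene.

The pyrone is a six-membered lactone ring of five carbons and one oxygen. The ring oxygen is bonded to C5 on one side and to the ring carbonyl carbon on the other, and that carbonyl carbon is bonded to C4. The remaining ring atoms form the chain C4, C2, C6, C5, which is the diene: its two double bonds are C4-C2 and C6-C5, with C2-C6 as the link between them. C4 carries the methyl ester group and no hydrogen. C2, C6 and C5 each carry one hydrogen.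

The alkene has C3 and C7 in its double bond. C7 is a methylene end with two hydrogens. C3 carries a methyl group and a methylthio group, with the sulfur bonded directly to C3, and it has no hydrogen. As drawn, the methylene end C7 joins the ester-bearing C4, and C3 joins C5, the ring carbon bonded to oxygen.

No bond breaks in this step. C2-C6 rises to a double bond. The new piece of the product is a six-membered carbon ring of C4, C7, C3, C5, C6 and C2, and the lactone's oxygen and carbonyl carbon remain as a bridge from C5 to C4. C4 now bears four carbons, C5 bears oxygen, two carbons and one hydrogen, and C3 bears its methyl group, its methylthio group, C5 and C7.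

Geometries from B3LYP-D3(BJ)/def2-SVP; on them electronic energies in the gas phase, barriers from the separated molecules. This step's barrier reads 17.2 kcal/mol at B3LYP-D3(BJ)/def2-SVP and 22.2 kcal/mol at ωB97M-V/def2-TZVP, a move by +5.0 kcal/mol. For that change the class's median is +4.8 kcal/mol over 36 steps computed alike; eight of ten lie between +3.9 kcal/mol and +6.6 kcal/mol; this step lies inside that span. A next step of this class computed alike: its barrier at B3LYP-D3(BJ)/def2-SVP plus the class's median, give or take 1.8 kcal/mol, is what to expect at ωB97M-V/def2-TZVP: it held in eight of ten or more of these steps. On this step itself 17.2 kcal/mol with the median added gives 22.0 kcal/mol, 0.2 kcal/mol from the 22.2 kcal/mol at ωB97M-V/def2-TZVP: within that allowance; taken as it is, the barrier at B3LYP-D3(BJ)/def2-SVP misses that at ωB97M-V/def2-TZVP by 5.0 kcal/mol; this step is itself among the 36 steps counted.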